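`C[C@:7]1([C:4](=O)C(F)(F)F)[CH:6]=[CH:3][CH:8]=[CH:5]1>>C[C:7]1=[CH:5][CH:8]=[CH:3][C@@H:6]1[C:4](=O)C(F)(F)F`

`CC(C)[C:4](=O)[C@:7]1(C)[CH:6]=[CH:3][CH:8]=[CH:5]1>>CC(C)[C:4](=O)[C@H:6]1[C:7](C)=[CH:5][CH:8]=[CH:3]1`

Read from left to right, both reactions drawn here are of one class: each is a [1,5]-sigmatropic shift of an acyl group around a cyclopentadiene ring.

In both reactions the skeleton is the same: a five-carbon ring with two double bonds, and one ring carbon that carries a methyl group and a ketone carbonyl. That ring carbon is C7, and the carbonyl carbon on it is C4. In the trifluoromethyl member and the isopropyl member alike, C4-C6 forms and C4-C7 breaks. The acyl group leaves C7 for the neighbouring ring carbon C6. The double bonds shift around the ring in the same step: C7-C5 rises to a double bond and C3-C8 rises to a double bond, while C6-C3 drops to a single bond and C8-C5 drops to a single bond. The methyl group stays on C7. The one thing changed is the group on C4, on the far side of the carbonyl from the ring: a trifluoromethyl group in one member, an isopropyl group in the other. It sits directly on an atom that makes one bond and gives up another. Each product is again a cyclopentadiene, with C6 carrying a hydrogen and the acyl group, and C7 carrying the methyl group on a ring double bond.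

One set of geometries, from B3LYP-D3(BJ)/def2-SVP, serves both kinds of energy, and the harmonic frequencies come from there too; the level and the medium stay the same throughout: B3LYP-D3(BJ)/def2-SVP, in the gas phase; for either member a barrier is the height above the reactant at its lowest located minimum; no lower barrier is named where the two lie within 1.0 kcal/mol; the free energies are for 298.15 K, each molecule taken as an ideal gas at 1 atm.

The trifluoromethyl member's barrier stands at 21.4 kcal/mol and the isopropyl member's at 18.4 kcal/mol in electronic energy; the gap is 3.0 kcal/mol, and the lower barrier is the isopropyl member's.

The trifluoromethyl member comes to a barrier of 20.8 kcal/mol in free energy, the isopropyl member to one of 18.4 kcal/mol: the isopropyl member has the lower barrier, by 2.4 kcal/mol.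

Going from electronic energy to free energy, the barrier of the trifluoromethyl member moves by -0.6 kcal/mol, that of the isopropyl member by 0.0 kcal/mol; the gap, the isopropyl member's barrier less the trifluoromethyl member's, goes from -3.0 kcal/mol to -2.4 kcal/mol: a move of 0.6 kcal/mol.

Taking the counted pairs of the class together, 155 pairs of 129 reactions, 0.6 kcal/mol is the median size of a barrier's move and 0.5 kcal/mol that of a gap's; eight of ten gaps move by 1.0 kcal/mol or less; counted over the 65 pairs whose gap is called in electronic energy: the same order in free energy in 55, the other order in none, too close to call in 10; the count takes in this pair too.

For a further pair of this class, the estimate of the gap in free energy is the gap in electronic energy, to within 1.0 kcal/mol in eight cases of ten; a single barrier moves further, though by less than twice as much: 0.6 kcal/mol in the median against 0.5 kcal/mol; what is counted is what the change of the kind of energy does to a pair's gap, not the error of the harmonic treatment.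

This pair's gap moves by 0.6 kcal/mol, within the allowance of 1.0 kcal/mol; the order of the two holds, with the isopropyl member the lower in electronic energy as in free energy.

How often such an estimate holds was counted on some computed cases of the class; for further cases it may hold less often.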